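`N#Cc1ccc([C:9]#[N+:8][CH2-:7])cc1.FC(F)(F)[C:3]#[N:5]`

We have two bonds to make on this board, C9-C3 and C7-N5, and as drawn none to break. Here is the step: `N#Cc1ccc([C:9]#[N+:8][CH2-:7])cc1.FC(F)(F)[C:3]#[N:5]>>N#Cc1ccc([C:9]2=[N:8][CH2:7][N:5]=[C:3]2C(F)(F)F)cc1`.

As drawn, from left to right, this step is a 1,3-dipolar cycloaddition of a nitrile ylide to a cyano group.

Let us read the drawing slowly. On the ylide side, C9 carries the benzene ring, whose other substituent, a cyano group, stands para to it. C9 is joined to N8, and N8 is joined to C7, the methylene end. The drawing puts a formal plus charge on N8 and a formal minus charge on C7. On the other side, C3 carries the trifluoromethyl group and is joined to N5, the nitrogen at the open end of the cyano group. C3-N5 is drawn triple on the left and double on the right, and so is C9-N8. C7-N8 is drawn single on both sides, and the drawing on the right carries no formal charges at all. The cyano group on the benzene ring is drawn alike on both sides and bears no labels.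

So the two ends of one partner meet the two ends of the other. The product as drawn holds a five-membered ring. Going round it, we pass C9, N8, C7, N5 and C3.

Now we need common ground for the numbers. Unless something else is named, barriers are counted from the complex of the two partners and given in electronic energy, in the gas phase, at B3LYP-D3(BJ)/def2-SVP. Charges are IAO charges and bond orders are Wiberg bond orders in the IAO basis. Three things stay open for us: where the transition state lies, how high it stands, and how far the two forming bonds have come there.

We keep our eyes on C9 and C3, and on C7 and N5, and take a point on the climb: 25% of the way along the stretch of the path in which the bonds change, the electronic energy at B3LYP-D3(BJ)/def2-SVP in the gas phase lies 2.3 kcal/mol above the complex of the two partners; C9-C3 measures 2.30 Å (bond order 0.22), C7-N5 measures 2.59 Å (0.13).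

Where does the transition state lie? The transition state is reached at 30% of the stretch of the path in which the bonds change.

How high does it stand? The calculation gives a barrier of 2.4 kcal/mol above the complex of the two partners, in electronic energy at B3LYP-D3(BJ)/def2-SVP in the gas phase. Right beside it we write a barrier of 3.9 kcal/mol above the complex of the two partners, in electronic energy at ωB97M-V/def2-TZVP//B3LYP-D3(BJ)/def2-SVP in the gas phase.

Is this transition state early or late? Early or late is judged here by the bond orders: on average the two forming bonds have come 18% of their way at the transition state (early under 40%, late over 60%), which makes it early; the place on the way, in per cent of the stretch, is a second measure. Along the path the bonds change in one stage.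

What lengths do C9-C3 and C7-N5 have at the far side of the stretch? 98% of the way along the stretch of the path in which the bonds change, the electronic energy at B3LYP-D3(BJ)/def2-SVP in the gas phase lies 51.0 kcal/mol below the complex of the two partners; C9-C3 measures 1.61 Å (bond order 0.96), C7-N5 measures 1.53 Å (0.96).

The path goes on beyond the point at 98% of that stretch: the energy there is still 12.0 kcal/mol above the minimum at the product end of the path. The calculation finds a reaction energy that comes to -63.0 kcal/mol between the minima at the two ends of the path, in electronic energy at B3LYP-D3(BJ)/def2-SVP in the gas phase.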